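Let us put the step on the board: `C#C/[CH:3]=[CH:4]\[C:5](C)(C)[CH2:2][CH3:7]>>C#C[CH2:3][CH:4]=[C:5](C)C.[CH2:7]=[CH2:2]`. We begin with what sits on the atoms that react. C5 is a quaternary carbon: it carries two methyl groups, the vinylic C4 and the methylene C2. C2 is joined to C7, the methyl end of the ethyl group, and C7 holds H7 among its hydrogens. C4 is doubly bonded to C3, and C3 carries the ethynyl group, so the alkyne is conjugated with that double bond as drawn.

Now the changes that the drawing demands. H7 leaves C7 for C3: the C3-H7 bond forms and the C7-H7 bond breaks. The C5-C2 bond breaks as well. C2-C7 rises to a double bond, and these two carbons go off as ethylene. C5-C4 rises to a double bond, and C4-C3 drops to a single bond. In the fragment that remains, C3 stands between the alkyne and C4 as a saturated carbon. The reacting atoms C3, C4, C5, C2, C7 and H7 form a ring of six atoms at the transition state.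

What would one expect from these structures alone? The forecaster reasoned that the two methyl groups on C5 should help the cleavage. It reasoned that they would stabilise the partial positive or radical-like character building at C5. A well-substituted C5-C4 double bond should favour the cleavage too. The forecaster thought that delocalization over the alkyne would stabilise the developing bond from C3 to H7. It reasoned that C3 would be a better acceptor of the hydrogen than a plain alkene carbon. Against this, the forecaster expected the conjugation between alkyne and alkene to be lost. It judged that the detachment of a primary methylene carbon would leave C5-C2 no especially weak bond. The forecaster concluded that the barrier should sit somewhat below that of an unactivated case of this kind.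

For the order of events, the forecaster reasoned that a departing carbon-hydrogen bond in such a cyclic transfer would stretch well before the new one is made. It concluded that C7-H7 should be the earlier of the two changes. The forecaster expected a transition state midway between reactant and product. It expected a single concerted stage with no intermediate.

Now we turn to the calculation. Energies are given in electronic energy at B3LYP-D3(BJ)/def2-SVP in the gas phase, unless something else is named, and a barrier is counted from the minimum at the reactant end of the path. By bond order is meant the Wiberg bond order in the IAO basis.

We follow three bonds along the path: C3-H7, C7-H7 and C5-C2. Let us stop on the climb and read them. At 25% of the stretch of the path in which the bonds change the electronic energy at B3LYP-D3(BJ)/def2-SVP in the gas phase is 36.3 kcal/mol above the minimum at the reactant end of the path, with C3-H7 at 1.91 Å (bond order 0.06), C7-H7 at 1.11 Å (0.88), C5-C2 at 2.04 Å (0.73).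

We walk on toward the top of the climb. Where does it lie? The transition state lies at 60% of the stretch of the path in which the bonds change. What stands in the ring at that spot? At 60% of the stretch of the path in which the bonds change the electronic energy at B3LYP-D3(BJ)/def2-SVP in the gas phase is 55.2 kcal/mol above the minimum at the reactant end of the path, with C3-H7 at 1.43 Å (bond order 0.41), C7-H7 at 1.36 Å (0.48), C5-C2 at 2.36 Å (0.31).

The height of this saddle point is the number we came for. The calculation gives a barrier in electronic energy above the minimum at the reactant end of the path at B3LYP-D3(BJ)/def2-SVP in the gas phase that comes to 55.2 kcal/mol. Beside it stands a barrier in electronic energy above the minimum at the reactant end of the path at ωB97M-V/def2-TZVP//B3LYP-D3(BJ)/def2-SVP in the gas phase that comes to 62.0 kcal/mol. On the height of the climb, the blind forecast of 52.0 kcal/mol for the barrier in electronic energy above the minimum at the reactant end of the path at B3LYP-D3(BJ)/def2-SVP in the gas phase came out 3.2 kcal/mol too low.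

The position of the saddle point comes next. The blind forecast that the transition state would be central holds: judged by how far the bond changes have come, the transition state is central. How does the path run as a whole? The forecast that the path would run in one stage holds: the path has a single stage.

And the three bonds at the saddle point, how do they stand against one another? C5-C2 is further along than C3-H7 at the transition state, and at the transition state, C5-C2 is further along than C7-H7. Now the hydrogen on its way between C7 and C3: the blind forecast that C7-H7 would change before C3-H7 along the path has the numbers leaning in its favour: the bond orders put C7-H7 ahead, though the lead is not wide enough on every measure for a firm call.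

We walk on past the saddle point and read the same three bonds once more. At 76% of the stretch of the path in which the bonds change the electronic energy at B3LYP-D3(BJ)/def2-SVP in the gas phase is 46.2 kcal/mol above the minimum at the reactant end of the path, with C3-H7 at 1.13 Å (bond order 0.77), C7-H7 at 1.73 Å (0.12), C5-C2 at 2.45 Å (0.11). The point at 76% of that stretch is not the path's end: its energy stands 19.5 kcal/mol above the minimum at the product end of the path. The step has a reaction energy in electronic energy between the minima at the two ends of the path at B3LYP-D3(BJ)/def2-SVP in the gas phase that comes to 26.7 kcal/mol.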